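Notes to self on a blind forecast for a ring-forming addition. What the forecaster could see: the two drawn structures, the list of bonds that change, the level and the medium. What it could not see: any energy, length or bond order from the calculation.

The structures are quickly read. To fix the names, partner A is `[CH2:6]=[CH:8][C:5](=[CH2:2])S(C)(=O)=O`, which bears C2, C5, C6 and C8, and partner B is `[CH2:7]=[CH:4]C(N)=O`, which bears C4 and C7. In partner A the methylsulfonyl group stands on C5, and C5 is joined to both C2 and C8. In partner B the amide group stands on C4. C6-C4 forms and C2-C7 forms, which closes a six-membered ring in the product `CS(=O)(=O)[C:5]1=[CH:8][CH2:6][C@H:4](C(N)=O)[CH2:7][CH2:2]1`. C8-C5 rises to a double bond, while each of C6-C8, C5-C2 and C4-C7 drops to a single bond. The reacting atoms form a ring of six atoms at the saddle point, which is endo, with the amide carbonyl group s-cis to the reacting double bond beside it.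

Now the forecast. The forecaster reasoned that the sulfonyl group pulls electron density out of the diene, and it reasoned that the amide does the same to the alkene. Neither partner should then donate strongly to the other, so the forecaster expected a barrier somewhat above that of an ordinary diene with an activated alkene. On the lengths, the forecaster argued that C4 carries the amide and is the more polarised carbon, and it thought that C7 would engage the diene end next to the sulfonyl-bearing carbon. C2-C7 was therefore expected to be the tighter contact and C6-C4 the more open one. The forecaster judged that both contacts would still be a long way from single-bond length and that reaching the saddle point should need only a small change of geometry, so it expected an early transition state.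

On to the computed results, geometry ahead of energy. For the way the path is built, the path has a single stage. The optimised saddle point has C6-C4 measuring 2.41 Å at the transition state. For this contact, the forecast of 2.55 Å for C6-C4 was 0.14 Å too long, which counts as a hit. The other new bond appears as C2-C7 measuring 2.16 Å. The forecast of 2.15 Å for C2-C7 was 0.01 Å too short, which counts as a hit.

How far have the bonds come? A convention to note: bond orders are Wiberg bond orders in the IAO basis and charges are IAO charges, at B3LYP-D3(BJ)/def2-SVP. By that count, C6-C4 has covered 27% of the way to its product bond order at the transition state, and C2-C7 has covered 39% of the way to its product bond order. As an overall figure, the two forming bonds have made 33% of their change in bond order on average. On the position of the saddle point, the blind forecast that the transition state would be early holds: the saddle point is early.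

Finally the energy. Convention for these notes: unless something else is named, an energy here is an electronic energy at ωB97M-V/def2-TZVP on geometries from B3LYP-D3(BJ)/def2-SVP in the gas phase, and a barrier is counted from the separated molecules. The reaction as a whole comes with a -51.4 kcal/mol reaction energy in electronic energy between the separate, relaxed molecules of the two sides at ωB97M-V/def2-TZVP//B3LYP-D3(BJ)/def2-SVP in the gas phase. The climb to the saddle point is a barrier in electronic energy above the separated molecules at ωB97M-V/def2-TZVP//B3LYP-D3(BJ)/def2-SVP in the gas phase that comes to 12.9 kcal/mol. Set against that number, the blind forecast of 21.0 kcal/mol for the barrier in electronic energy above the separated molecules at ωB97M-V/def2-TZVP//B3LYP-D3(BJ)/def2-SVP in the gas phase was 8.1 kcal/mol too high.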